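`[Rh+2:4]<-1<-2<-3<-4(<-[cH-]5[cH]4[cH]3[cH]1[cH]52)([O:1]C(=[O:3])C(C)(C)C)<-[n:2]1c(-c2[cH:6]cncc2)nc(O)c2c1c(C)nn2C`

A: Both sides keep the fused pair of rings with its hydroxyl group and its methyl groups, N2 on Rh4, and the pyridine ring on the carbon beside N2.

B: Then show me the step.

A: Here it is: `[Rh+2:4]<-1<-2<-3<-4(<-[cH-]5[cH]4[cH]3[cH]1[cH]52)([O:1]C(=[O:3])C(C)(C)C)<-[n:2]1c(-c2[cH:6]cncc2)nc(O)c2c1c(C)nn2C>>[Rh+2:4]<-1<-2<-3<-4<-5([c:6]6c(-c7nc(c8c(c(nn8C)C)[n:2]75)O)ccnc6)(<-[cH]5[cH-]1[cH]2[cH]4[cH]53)<-[O:1]=C([OH:3])C(C)(C)C` Both geometries and energies come from a neural network potential named OrbMol v2.

B: How do I read the marks around the metal?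

A: An arrow in the drawing marks a ligand atom that lends electrons to the metal, and neighbouring carbons with arrows are held side-on as one unit.

B: What sits on the metal, then?

A: The ligands on Rh4 at the start include cyclopentadienyl and pivalate.

B: What kind of step is this?

A: What happens here is a metalation of an aromatic carbon by rhodium, with the proton passed to a bound carboxylate.

B: Which atoms move?

A: In the drawing Rh4-C6 and H6-O3 form while C6-H6 breaks. C6 belongs to the pyridine ring, beside the carbon that carries the fused rings, and the new ring runs through Rh4 and N2.

B: Does the drawing leave anything open at the start?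

A: At the start C6 touches Rh4, though the drawing shows no bond.

B: And what about the overall charge?

A: The whole is a cation with one charge, treated without a counterion.

B: How do the three main contacts go along the path?

A: In the reactant form Rh4-C6 is 2.51 Å, at the transition state 2.21 Å, in the product form 2.02 Å. C6-H6 is 1.09 Å in the reactant form and 1.25 Å in the transition state. H6-O3 is 1.43 Å in the transition structure and 0.98 Å in the product form.

B: How is H6 aligned on its way between C6 and O3?

A: The angle C6-H6-O3 measures 165° at the saddle.

B: What do the other contacts on the metal do?

A: Rh4-O1 is 2.02 Å in the reactant form, 2.06 Å at the transition state and 2.13 Å in the product form. Rh4-N2 comes to 2.11 Å at the saddle, against 2.10 Å in the reactant form and 2.10 Å in the product form.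

B: And the angles at Rh4?

A: At the transition state the angle O1-Rh4-C6 comes to 100°. The angle N2-Rh4-C6 passes from 77° in the transition state to 79° in the product form.

B: Where do the energies come from?

A: OrbMol v2 was fitted to ωB97M-V/def2-TZVPD, and a small network taught at that level on like steps corrected its electronic energies.

B: What about the moving hydrogen in those energies?

A: The electronic energies hold no zero-point energy, and a hydrogen moves in this step. Gas-phase electronic energy is meant, measured from the starting form. The path passes a saddle point 4.2 kcal/mol above the start. The barrier belongs to one initial conformer.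

B: Which form serves as the zero?

A: The barrier is counted from the form with a free carboxylate arm, not from the chelate.

B: And where does the step end?

A: The end lies 17.0 kcal/mol below the start. The product form faces a return barrier of 21.2 kcal/mol.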